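In `C[N-:8][N+:5]#[C:9]c1ccc(F)cc1.CO[C:3]#[CH:2]>>CO[c:3]1[c:9](-c2ccc(F)cc2)[n:5][n:8](C)[cH:2]1` two bonds have to be made, C9-C3 and N8-C2, and no bond is drawn as breaking outright. The step drawn here, read from left to right, is a 1,3-dipolar cycloaddition of a nitrile imine to an alkyne. The nitrile imine is `C[N-:8][N+:5]#[C:9]c1ccc(F)cc1`, and its reacting part is a chain of three atoms, C9, N5 and N8, with C9 and N8 as the two ends. N8 carries a methyl group and the formal negative charge. N5, in the middle, carries the formal positive charge and is joined to C9 by a triple bond. C9 carries the fluorophenyl group, a benzene ring with fluorine para to the point of attachment. The alkyne is `CO[C:3]#[CH:2]`, methoxyacetylene, with a terminal triple bond between C3 and C2. C3 carries the methoxy group through its oxygen, and C2 carries one hydrogen. C9-N5 and C3-C2 are triple bonds on the left of the arrow and ring bonds on the right. New in the product, `CO[c:3]1[cH:2][n:8](C)[n:5][c:9]1-c1ccc(F)cc1`, is a five-membered pyrazole ring made up of C9, C3, C2, N8 and N5. There C9 bears the fluorophenyl group and C3 the methoxy group on neighbouring ring positions, C2 its hydrogen, N8 its methyl group, and N5 nothing beyond its two ring neighbours; the formal charges are gone. On geometries from B3LYP-D3(BJ)/def2-SVP throughout: electronic energies in the gas phase, with barriers from the separated molecules. At B3LYP-D3(BJ)/def2-SVP this step's barrier is 3.1 kcal/mol, at B3LYP-D3(BJ)/def2-TZVP 6.0 kcal/mol: a move by +2.9 kcal/mol. Of its class 112 steps are computed alike: for them that move has a median of +2.5 kcal/mol, and eight of ten lie between +2.0 kcal/mol and +3.6 kcal/mol: this step lies inside that span. The barrier at B3LYP-D3(BJ)/def2-TZVP of a next step computed alike is estimated by its barrier at B3LYP-D3(BJ)/def2-SVP with the class's median added, give or take 1.1 kcal/mol: in the class itself that held for eight of ten or more of the steps. Left as it stands, this step's 3.1 kcal/mol at B3LYP-D3(BJ)/def2-SVP lies 2.9 kcal/mol from its barrier at B3LYP-D3(BJ)/def2-TZVP; with the median added the sum reads 5.6 kcal/mol and misses by 0.4 kcal/mol: within the allowance. The 112 steps counted do not include this step.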